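`O[CH-:2][NH+:7]=[CH2:4].C[CH2:8]O`

Student: In this reaction, which bonds change, where along the way does the top of the barrier come, and how high is it?

Start with the ring of atoms in which everything happens. It has five members: C2, N7, C4, H8 and C8. Three of them, C2, N7 and C4, come from one partner, `O[CH-:2][NH+:7]=[CH2:4]`, where C2 is drawn with a negative charge and a hydroxyl group, N7 with a positive charge, and C4 as a methylene end doubly bonded to N7. The other two, C8 and H8, come from ethanol, `C[CH2:8]O`; C8 is the carbon that carries the hydroxyl group and the methyl group, and H8 is one of its hydrogens. The product is `C[CH:8](O)[CH:2](O)[NH:7][CH3:4]`.

Compare the two sides as drawn. C8-H8 breaks. C4-H8 forms, so the methylene end turns into a methyl group on nitrogen. C2-C8 forms, and this new bond joins the two carbons that each carry a hydroxyl group. The formal charges on C2 and N7 are gone in the product, and N7 is left with single bonds only.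

That leaves several things open. Where on the path does the transition state lie? How far has each of the three bonds come there? Does the path have one stage or several? And how high is the barrier?

Two conventions are needed for the answers. On the bonds, by bond order is meant the Wiberg bond order in the IAO basis, by charge the IAO charge. On the energies, what follows is electronic energy at B3LYP-D3(BJ)/def2-SVP in the gas phase wherever nothing else is named, with each barrier counted from the complex of the two partners.

Now walk along the path from the reactant end. As to its shape, the path has a single stage. The place to look at next is the hydrogen H8 between its two carbons, with an eye on the distance from C2 to C8. The calculation finds that 28% into the stretch of the path in which the bonds change, the electronic energy at B3LYP-D3(BJ)/def2-SVP in the gas phase stands at 27.5 kcal/mol above the complex of the two partners; C2-C8 is 2.54 Å long (bond order 0.25), C4-H8 is 1.37 Å long (0.52), C8-H8 is 1.47 Å long (0.43). This is the top of the profile, for the transition state comes at 28% of the stretch of the path in which the bonds change. How do the three bonds stand relative to one another here? For the hydrogen's new bond, at the transition state, C2-C8 is less advanced than C4-H8. For its old bond, at the transition state, C8-H8 is further along than C2-C8. As for the character of the saddle point, judged by how far the bond changes have come, the transition state is central.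

The height of the climb is then what the calculation gives as a 27.5 kcal/mol barrier in electronic energy above the complex of the two partners at B3LYP-D3(BJ)/def2-SVP in the gas phase. A second energy on the same geometry gives a 27.6 kcal/mol barrier in electronic energy above the complex of the two partners at ωB97M-V/def2-TZVP//B3LYP-D3(BJ)/def2-SVP in the gas phase.

Beyond the top, the thing to watch is the pair of carbons C2 and C8, and what is left between C8 and its former hydrogen. Near the product end the calculation finds that 97% into the stretch of the path in which the bonds change, the electronic energy at B3LYP-D3(BJ)/def2-SVP in the gas phase stands at -14.3 kcal/mol above the complex of the two partners; C2-C8 is 1.91 Å long (bond order 0.80), C4-H8 is 1.10 Å long (0.94), C8-H8 is 2.46 Å long (0.01).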